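Which bonds change in the step `C[C:6](C)([CH3:3])[O:1][C:2](N(C(=S)NC(=O)Nc1ccccc1)c1nnc(S(N)(=O)=O)s1)=[O:7]>>C[C:6](C)=[CH2:3].NS(=O)(=O)c1nnc(N(C(=S)NC(=O)Nc2ccccc2)[C:2](=[O:1])[OH:7])s1`, and how high is its barrier?

The reaction is a loss of isobutene from a tert-butyl carbamate.

The answer opens with the drawn reactant. C6 is a quaternary carbon: it bears two methyl groups, the methyl carbon C3 and the oxygen O1. C3 carries three hydrogens, and H3 is one of them. O1 joins C6 to the carbonyl carbon C2, and C2 carries the double bond to O7. The third bond of C2 goes to a nitrogen. That nitrogen also bears a thiocarbonyl group, whose chain runs through a urea unit to a phenyl ring, and a five-membered ring with two nitrogens and a sulfur, which in turn carries a sulfonamide group.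

Setting the two sides of the drawing next to each other gives the bond changes. One bond forms, O7-H3. Two bonds break, C6-O1 and C3-H3. In the drawing, C2-O7 falls to a single bond, O1-C2 becomes double, and C6-C3 becomes a double bond. In the products, C6 and C3 share the double bond of isobutene, while C2, on the same nitrogen as in the reactant, holds O1 by a double bond and O7 by a single bond, and O7 bears the former H3.

Three questions remain open. How long are the forming and breaking bonds at the transition state? What bond orders do they have there? How high does the barrier lie, and what is the reaction energy?

For the two breaking bonds, the calculation yields a C6-O1 distance of 1.48 Å at the start of the path and a C3-H3 distance of 1.09 Å at the start of the path. The forming bond has O7-H3 of length 0.99 Å at the path's product end. The saddle point shows lengths of 1.47 Å for O7-H3 and 2.37 Å for C6-O1 and 1.22 Å for C3-H3 at the saddle point.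

For the next question, the bond orders are Wiberg values, computed with GFN2-xTB. Of the three bonds that form or break, the calculation yields C6-O1 with a bond order of 0.10 in the transition state, O7-H3 with a bond order of 0.23 and C3-H3 with a bond order of 0.56. Among the bonds whose drawn order changes, the optimised structure has C2-O7 with a bond order of 1.38, O1-C2 with a bond order of 1.51 and C6-C3 with a bond order of 1.38.

Now the energies: the measure is gas-phase electronic energy, from the reactant-side minimum. Structures and energies come from OrbMol v2, which is a neural network potential. The potential was fitted to ωB97M-V with def2-TZVPD. A small network taught on like steps at the potential's target DFT level adjusted the electronic energies and left the geometries unchanged. This step has a 37.6 kcal/mol barrier. Its products come with a 13.9 kcal/mol reaction energy from the first minimum to the last, the products lying together as one complex. One initial conformer underlies the barrier. Zero-point energy is not part of the electronic energies, while a hydrogen moves in this step.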